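The forecaster in this case could see the structures, the bonds that change, the level, the medium and the question; it could see no number of the calculation. The reaction as drawn is `C/[C:5](O)=[C:8](/C)[C:7](=O)[CH3:1]>>C[C:5](O)([C:8](C)=[C:7]=O)[CH3:1]`. On the left, C7 carries the carbonyl oxygen and the methyl carbon C1, while C5 carries a hydroxyl group and a methyl group and is doubly bonded to C8. On the right, C1 sits on C5, which is now a saturated carbon bearing the hydroxyl group and two methyl groups, and C7 keeps its oxygen in a ketene unit. C1-C5 forms and C1-C7 breaks. C5-C8 drops to a single bond, and C7-C8 rises to a double bond. The reacting atoms C1, C5, C8 and C7 form a ring of four atoms at the transition state.

The forecaster reasoned that a migrating methyl group would have no lone pairs or pi system to hold a bridging geometry. It thought that the group would stay attached to both ends through stretched bonds. The forecaster argued that the hydroxyl group and the methyl group on C8 should give some help to positive character at C5 and C8, and that the carbonyl at C7 could accept the electron pair left behind. It reasoned that the product end should lie well uphill, since a conjugated enol-ketone would be traded for a ketene and an isolated alcohol. The forecaster judged that the shift should be intrinsically difficult and attached a figure to the barrier on that reasoning. The forecaster expected the two partial bonds to be of comparable length, with C1-C5 a little longer than C1-C7. It concluded that the transition state would be central.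

The calculation now takes over. Unless something else is named, an energy here is an electronic energy at ωB97M-V/def2-TZVP on geometries from B3LYP-D3(BJ)/def2-SVP in the gas phase, and a barrier is counted from the minimum at the reactant end of the path. Along the reaction coordinate, the path runs in one stage. How high is the climb? The calculation gives a barrier of 73.3 kcal/mol in electronic energy above the minimum at the reactant end of the path at ωB97M-V/def2-TZVP//B3LYP-D3(BJ)/def2-SVP in the gas phase; the blind forecast of 60.0 kcal/mol for the barrier in electronic energy above the minimum at the reactant end of the path at ωB97M-V/def2-TZVP//B3LYP-D3(BJ)/def2-SVP in the gas phase came out 13.3 kcal/mol too low. The same path carries an 8.5 kcal/mol reaction energy in electronic energy between the minima at the two ends of the path at ωB97M-V/def2-TZVP//B3LYP-D3(BJ)/def2-SVP in the gas phase.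

The geometry of the breaking bond starts from C1-C7 measuring 1.52 Å at the reactant end of the path. The saddle point then has C1-C7 measuring 1.94 Å at the transition state. The forecast of 2.05 Å for C1-C7 came out 0.11 Å too long, which counts as a hit. The forming bond ends with C1-C5 measuring 1.53 Å at the product end of the path, and the saddle point has C1-C5 measuring 2.20 Å at the transition state. For this bond, the forecast of 2.10 Å for C1-C5 came out 0.10 Å too short, which counts as a hit.

The motion across the saddle point is a mode with a single imaginary frequency of 643i cm-1. C1-C7 makes up 66% of the stretching of the two forming and breaking bonds in the imaginary mode, and C1-C5 makes up 34% of the stretching of the two forming and breaking bonds in the imaginary mode.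

The electronic description comes next. Charges are IAO charges and bond orders are Wiberg bond orders in the IAO basis, at B3LYP-D3(BJ)/def2-SVP. The migrating carbon moves from a charge of -0.43 e on C1 at the reactant end of the path to a charge of -0.54 e on C1 at the transition state. The carbon that gives up the methyl group moves from a charge of 0.35 e on C7 at the reactant end of the path to a charge of 0.37 e on C7 at the transition state. The carbon that receives it moves from a charge of 0.25 e on C5 at the reactant end of the path to a charge of 0.38 e on C5 at the transition state.

The saddle point also has a C1-C5 bond order of 0.34 and a C1-C7 bond order of 0.49. Within the carbon framework it has a C7-C8 bond order of 1.46 and a C5-C8 bond order of 1.09. Measured against the two ends, C1-C5 has covered 34% of the way to its product bond order, and C1-C7 has covered 51% of the way to its product bond order. On average the two forming and breaking bonds stand at 43% of their change in bond order, with a synchronicity of 0.81 at the transition state. On the position of the saddle point along the path, the blind forecast that the transition state would be central holds: the transition state is central.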